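Look at the two molecules with me before any energy comes in. The first is `N#C[c:4]1[cH:1][cH:5]o[cH:2]1`, a five-membered ring with one oxygen and four carbons. Where does the cyano group sit? On C4. C4 is bonded to C2 on one side and to C1 on the other; C2 and C5 are the two carbons next to the ring oxygen, and each carries one hydrogen. The second molecule is `C[N:6]=[O:9]`: a methyl group on N6, and N6 doubly bonded to O9.

Now read the product, `C[N:6]1[C@@H:2]2O[C@@H:5]([CH:1]=[C:4]2C#N)[O:9]1`. Which bonds are new? C2-N6 forms and C5-O9 forms. So the nitrogen ends up on the carbon that stands next to the cyano-bearing C4, and the oxygen on the carbon at the other side of the ring oxygen. What happens to the bonds in between? C2-C4 drops to a single bond, C1-C5 drops to a single bond, and C4-C1 rises to a double bond. N6-O9 drops to a single bond. The ring oxygen stays where it was and now bridges C2 and C5.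

What does the saddle point look like? The reacting atoms C2, C4, C1, C5, O9 and N6 form a ring of six atoms there, and the approach is endo. The saddle point and the minima on both sides were optimised at B3LYP-D3(BJ)/def2-SVP; every other level you will meet below is a single point on those structures.

Here is what stays open. How high is the barrier? What is the reaction energy? And how far does each number differ when another level is put on the same structures?

You need a convention before the numbers: energies are given in electronic energy at B3LYP-D3(BJ)/def2-SVP in the gas phase, unless something else is named, and a barrier is counted from the separated molecules. For the climb, the calculation finds a 12.1 kcal/mol barrier in electronic energy above the separated molecules at B3LYP-D3(BJ)/def2-SVP in the gas phase. For the whole step it comes out with a -3.2 kcal/mol reaction energy in electronic energy between the separate, relaxed molecules of the two sides at B3LYP-D3(BJ)/def2-SVP in the gas phase.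

Now take the other levels by name, one after another. The next one yields a 15.7 kcal/mol barrier in electronic energy above the separated molecules at M06-2X/6-31G(d)//B3LYP-D3(BJ)/def2-SVP in the gas phase. How does that stand beside the geometry's own level? Set against B3LYP-D3(BJ)/def2-SVP, M06-2X/6-31G(d)//B3LYP-D3(BJ)/def2-SVP raises the barrier, counted from the separated molecules, by 3.6 kcal/mol, both in electronic energy in the gas phase. The step as a whole has a -9.5 kcal/mol reaction energy in electronic energy between the separate, relaxed molecules of the two sides at M06-2X/6-31G(d)//B3LYP-D3(BJ)/def2-SVP in the gas phase.

Then comes a 17.5 kcal/mol barrier in electronic energy above the separated molecules at M06-2X/6-311+G(d,p)//B3LYP-D3(BJ)/def2-SVP in the gas phase. Set against B3LYP-D3(BJ)/def2-SVP, M06-2X/6-311+G(d,p)//B3LYP-D3(BJ)/def2-SVP raises the barrier, counted from the separated molecules, by 5.3 kcal/mol, both in electronic energy in the gas phase. With it goes a -6.2 kcal/mol reaction energy in electronic energy between the separate, relaxed molecules of the two sides at M06-2X/6-311+G(d,p)//B3LYP-D3(BJ)/def2-SVP in the gas phase.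

One level is left, and you get a 17.9 kcal/mol barrier in electronic energy above the separated molecules at ωB97X-D/6-311+G(d,p)//B3LYP-D3(BJ)/def2-SVP in the gas phase. The step as a whole shows a -3.5 kcal/mol reaction energy in electronic energy between the separate, relaxed molecules of the two sides at ωB97X-D/6-311+G(d,p)//B3LYP-D3(BJ)/def2-SVP in the gas phase. And the shift? Set against B3LYP-D3(BJ)/def2-SVP, ωB97X-D/6-311+G(d,p)//B3LYP-D3(BJ)/def2-SVP raises the barrier, counted from the separated molecules, by 5.8 kcal/mol, both in electronic energy in the gas phase.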